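Hydroxyl and amino groups sit directly on the reacting carbons of `C=[CH:7][OH:8].N/[CH:3]=[CH:6]\O>>C=[CH:7][CH:6](O)[CH:3](N)[OH:8]`. In this step, as in every member of its class, a carbon-carbon bond forms, a carbon-oxygen bond forms, a carbon-oxygen bond breaks and a carbon-carbon double bond becomes a single bond; the members are steps that start from two molecules, all from a public data set and recomputed here. Membership goes by the changing bonds and by which of them share an atom, not by what else the molecules bear; the largest member has 10 non-hydrogen atoms. One molecule, `C=[CH:7][OH:8]`, is vinyl alcohol, an enol: a two-carbon alkene whose inner carbon, C7, carries the hydroxyl oxygen O8 and one hydrogen, with an unlabelled methylene end at the other end of the double bond. The other molecule, `N/[CH:3]=[CH:6]\O`, is a two-carbon alkene with one group on each carbon: C3 carries the amino group and one hydrogen, C6 a hydroxyl group and one hydrogen. The new bond C6-C7 joins the two molecules, carbon to carbon, at the hydroxyl-bearing carbon of the amino alkene. O8 changes carbon: C7-O8 breaks and C3-O8 forms. C6-C3 drops to a single bond. At the saddle point the reacting atoms C3, C6, C7 and O8 form a ring of four atoms. New in the product, `C=[CH:7][CH:6](O)[CH:3](N)[OH:8]`, are two things: C3 carries a hydroxyl group beside its amino group, and C6 carries a vinyl group beside its hydroxyl group. Both barriers are electronic energies in the gas phase, counted from the separated molecules, on geometries from B3LYP-D3(BJ)/def2-SVP. Between B3LYP-D3(BJ)/def2-SVP and ωB97M-V/def2-TZVP this step's barrier moves by +2.3 kcal/mol: from 46.6 kcal/mol to 48.9 kcal/mol. That move has a median of +5.3 kcal/mol in its class (179 steps computed alike) and runs from +2.7 kcal/mol to +9.2 kcal/mol in eight of ten: this step lies under the lower end of that span. What carries over to a next step computed alike is the barrier at B3LYP-D3(BJ)/def2-SVP plus the class's median, with an allowance of 3.9 kcal/mol, as an estimate of the barrier at ωB97M-V/def2-TZVP: eight of ten or more of the counted steps lay inside. Taken as it is, this step's barrier at B3LYP-D3(BJ)/def2-SVP misses the one at ωB97M-V/def2-TZVP by 2.3 kcal/mol; adding the median gives 51.9 kcal/mol and leaves 3.0 kcal/mol: within the allowance; on this step the median added makes the miss larger, not smaller; the allowance is the greater distance from the median to an end of the span, so a step past the end nearer the median may still lie within it. This step is itself among the 179 steps counted.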